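`N#CC[N:2]=[N+:7]=[N-:8].C[C:9](C1CC1)=[CH2:4]>>C[C@:9]1(C2CC2)[N:8]=[N:7][N:2](CC#N)[CH2:4]1`

An azide that bears a cyanomethyl group meets an alkene whose inner carbon holds a methyl group and a cyclopropyl ring. Two bonds form, N2-C4 and N8-C9, and a ring of five atoms closes. Is it the central nitrogen of the azide group whose charge changes most on the way to the transition state?

In the names used from here on, partner A is `N#CC[N:2]=[N+:7]=[N-:8]`, which bears N2, N7 and N8, and partner B is `[CH2:4]=[C:9](C)C1CC1`, which bears C4 and C9.

The azide group and the alkene carbons are already neighbours at the start: where the path begins, the two partners lie side by side in one complex.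

The IAO charges on the labelled atoms, at B3LYP-D3(BJ)/def2-SVP, in e, each at the reactant end of the path, at the transition state and at the product end: N2 -0.28, -0.22, -0.12; N7 0.34, 0.18, -0.03; N8 -0.15, -0.15, -0.17; C4 -0.33, -0.26, -0.18; C9 0.03, 0.03, 0.11.

N7 is the middle nitrogen of the azide group, drawn with a formal positive charge between N2 and N8, and among the labelled atoms N7 has become more negative by 0.16 e on the way to the transition state, more than any other.

Most of the shift in charge on the labelled atoms comes after the transition state.

The Wiberg bond orders (IAO basis, at B3LYP-D3(BJ)/def2-SVP) of the bonds that change, again at the reactant end of the path, the transition state and the product end: N2-C4 0.00, 0.32, 0.98; N8-C9 0.00, 0.32, 0.95; N2-N7 1.51, 1.38, 1.11; C4-C9 1.90, 1.52, 0.97; N7-N8 2.34, 2.13, 1.85.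

N8 is the terminal nitrogen of the azide group and C9 is the alkene carbon with the methyl group and the cyclopropyl ring; N8-C9 makes up 53% of the stretching of the two forming bonds in the transition state's imaginary mode (387i cm-1): the largest share.

The three nitrogen atoms of the azide group and the two alkene carbons make up the ring of five reacting atoms, and to reach its shape at the transition state partner A needs 22.1 kcal/mol of electronic energy and partner B 7.2 kcal/mol at B3LYP-D3(BJ)/def2-SVP in the gas phase: the larger part of the distortion is partner A's.

Between the azide group and the alkene carbons the calculation finds an electronic interaction energy of -17.0 kcal/mol between the two distorted partners at the transition state at B3LYP-D3(BJ)/def2-SVP in the gas phase.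

Added up over the changing bonds that end at one atom, the Wiberg orders at the reactant end of the path, at the transition state and at the product end come to: N7 (N2-N7 and N7-N8): 3.85, 3.51, 2.96, at the transition state neither lowest nor highest by as much as 0.10.

For the closing of N2-C4 and N8-C9 the computed result is a barrier in electronic energy above the separated molecules at ωB97M-V/def2-TZVP//B3LYP-D3(BJ)/def2-SVP in the gas phase that comes to 18.9 kcal/mol.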